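`CC1(C)[O:5][CH2:7]1`

Two methyl groups sit on the unlabelled ring carbon, and that carbon is bonded to both of the reacting heavy atoms, O5 and C7. C7 is a methylene end: beyond its two ring bonds it carries H7a and H7b and nothing else. O5 carries no group at all beyond its two ring bonds. The reaction as drawn is `CC1(C)[O:5][CH2:7]1>>CC1(C)[O+:5]=[C-:7]1.[H][H]`. Its class: steps of two public data sets, computed anew, in which bonds between the same elements form, break and change their order in the same pattern.

The reactant is an epoxide, a three-membered ring of one oxygen and two carbons, and every bond in that ring is drawn single. Its two methyl groups hang on one ring carbon, and its other ring carbon is the methylene end. In this step both hydrogens come off that one methylene carbon. C7-H7a breaks and C7-H7b breaks, and H7a-H7b forms in the same step, so two bonds to hydrogen are lost and one new bond appears. H7a and H7b depart as molecular hydrogen, the second product. Neither methyl group, nor the carbon that bears them, has a bond among those that change. C7-O5 rises to a double bond. The three-membered ring stays in the drawn product, which now has a double bond between C7 and O5, with a formal negative charge and no hydrogen on C7 and a formal positive charge on O5. Each side of the reaction is neutral overall. At the saddle point, three of the four named atoms, C7, H7a and H7b, form a ring, and C7-O5 lies outside it.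

Gas phase, electronic energies, barriers from the minimum at the reactant end of the path; the geometries come from B3LYP-D3(BJ)/def2-SVP. This step's barrier is 92.1 kcal/mol at B3LYP/def2-SVP and 91.4 kcal/mol at B3LYP-D3(BJ)/def2-SVP: it moves by -0.7 kcal/mol. Of its class 75 steps are computed alike: for them that move has a median of -0.7 kcal/mol, and eight of ten lie between -0.9 kcal/mol and -0.5 kcal/mol: this step lies inside that span. The barrier at B3LYP/def2-SVP with the class's median added came within 0.2 kcal/mol of the barrier at B3LYP-D3(BJ)/def2-SVP in eight of ten or more of these steps: allow for as much on a next step of the class. For this step the sum is 91.4 kcal/mol and the barrier at B3LYP-D3(BJ)/def2-SVP 91.4 kcal/mol: 0.0 kcal/mol apart, within the allowance; without the median added the miss is 0.7 kcal/mol; this step is one of the 75 steps counted.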